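`CS(=O)(=O)[C:3]([CH:5]=[CH2:6])=[CH2:9].FC(F)C[CH:1]=[O:8]`

What does swapping the bromine on C3 for a methylsulfonyl group do to the barrier of this ring closure?

Let us take it slowly and begin with the drawings. The methylsulfonyl reaction is `CS(=O)(=O)[C:3]([CH:5]=[CH2:6])=[CH2:9].FC(F)C[CH:1]=[O:8]>>CS(=O)(=O)[C:3]1=[CH:5][CH2:6][C@@H:1](CC(F)F)[O:8][CH2:9]1`, and the bromo reaction is `Br[C:3]([CH:5]=[CH2:6])=[CH2:9].FC(F)C[CH:1]=[O:8]>>FC(F)C[C@@H:1]1[CH2:6][CH:5]=[C:3](Br)[CH2:9][O:8]1`. Look first at what the two share. Each has a diene with the chain C6, C5, C3, C9, and the aldehyde, with its carbon C1 and its oxygen O8, is the same in both. Two bonds form: C6-C1 closes one side and C9-O8 closes the other, so a ring of six atoms appears. In that ring C5-C3 rises to a double bond, while C6-C5, C3-C9 and C1-O8 each drop to a single bond.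

Now the one change. The varied group sits on C3, which takes on no new partner of its own. C3 is bonded directly to C9, one end of a forming bond, and C5 stands between C3 and C6.

The forecaster reasoned from the structures alone. It reasoned that an aldehyde would be an electron-poor partner and that an electron-rich diene should therefore react faster. It expected bromine on C3 to leave the diene close to neutral. It expected the methylsulfonyl group to pull density out of the diene and to raise the barrier. The forecaster concluded that the bromo member would have the lower barrier, and it expected a definite gap between the two.

Unless something else is named, barriers are counted from the separated molecules and given in electronic energy, in the gas phase, at ωB97M-V/def2-TZVP//B3LYP-D3(BJ)/def2-SVP. The blind forecast that the bromo member would have the lower barrier does not hold: the barrier in electronic energy above the separated molecules at ωB97M-V/def2-TZVP//B3LYP-D3(BJ)/def2-SVP in the gas phase for the methylsulfonyl member, 20.3 kcal/mol, is lower than that for the bromo member, 24.8 kcal/mol. As to the size of the gap, the blind forecast of 3.0 kcal/mol for the gap by which the bromo member would lie below the other, both barriers taken in electronic energy above the separated molecules at ωB97M-V/def2-TZVP//B3LYP-D3(BJ)/def2-SVP in the gas phase, came out 7.5 kcal/mol too large. Set side by side in the calculation, the barrier in electronic energy above the separated molecules at ωB97M-V/def2-TZVP//B3LYP-D3(BJ)/def2-SVP in the gas phase of the methylsulfonyl member lies 4.5 kcal/mol below that of the bromo member.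

Now turn to the transition states, one bond at a time. The group on C3 stands next to C9. The bond to ask about next is C9-O8. C9-O8 at the transition state of the methylsulfonyl member, 1.94 Å, is shorter than that bond at the transition state of the bromo member, 2.03 Å. One note on the scale comes here: bond orders are Wiberg bond orders in the IAO basis, at B3LYP-D3(BJ)/def2-SVP. C9-O8 has made 42% of its change in bond order at the transition state of the methylsulfonyl member, and C9-O8 has made 37% of its change in bond order at the transition state of the bromo member.

Then comes the other forming bond, at the opposite end of the diene. C6-C1 at the transition state of the bromo member, 2.05 Å, is shorter than that bond at the transition state of the methylsulfonyl member, 2.11 Å. As for bond order, the share of its change in bond order that C6-C1 has made at the transition state of the bromo member, 46%, and that at the transition state of the methylsulfonyl member, 42%, are about the same. C6-C1 and C9-O8 are about equally far along at the transition state of the methylsulfonyl member. Seen along the whole path, the transition state is central in both members.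

Where does each reaction end? The reaction energy in electronic energy between the separate, relaxed molecules of the two sides at ωB97M-V/def2-TZVP//B3LYP-D3(BJ)/def2-SVP in the gas phase for the bromo member, -31.2 kcal/mol, is higher than that for the methylsulfonyl member, -32.8 kcal/mol. For a second look at the two barriers, the barrier in electronic energy above the separated molecules at B3LYP-D3(BJ)/def2-SVP in the gas phase for the methylsulfonyl member, 14.4 kcal/mol, is lower than that for the bromo member, 19.6 kcal/mol.

Does the barrier go along with the C9-O8 distance at the transition state?

In this pair the lower barrier in electronic energy above the separated molecules at ωB97M-V/def2-TZVP//B3LYP-D3(BJ)/def2-SVP in the gas phase goes with the shorter C9-O8 distance at the transition state.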